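`C[Si](C)(C)[C:7]1=[CH:1][C@H:6]([SiH3:4])[CH:5]=[CH:8]1`

What sits where? C6 is the saturated ring carbon. It carries the silyl group, Si4, and one hydrogen. Its ring neighbours are C1 and C5. C1 is double-bonded to C7, and C7 carries the trimethylsilyl group. C5 is double-bonded to C8, and C8 closes back onto C7. The ring has five carbons. The trimethylsilyl group sits on neither C6 nor C5. C1 stands between C7 and C6, and C8 stands between C7 and C5. So each end of the silyl move stands one atom away from C7.

I write the step out in full: `C[Si](C)(C)[C:7]1=[CH:1][C@H:6]([SiH3:4])[CH:5]=[CH:8]1>>C[Si](C)(C)[C:7]1=[CH:8][C@@H:5]([SiH3:4])[CH:6]=[CH:1]1`.

Now I read both sides. Si4-C6 breaks. Si4-C5 forms. C5 and C6 are neighbours, so Si4 moves by one ring position. C6-C1 rises to a double bond. C8-C7 rises to a double bond. C5-C8 drops to a single bond. C7-C1 drops to a single bond. The trimethylsilyl group stays on C7, and C5 is now the saturated carbon. That is six bonds to keep track of, and I will watch the two that carry silicon.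

As drawn, from left to right, this step is a [1,5]-sigmatropic shift of a silyl group around a cyclopentadiene ring.

What should such a move cost? The forecaster reasoned that silicon would hold its bonding electrons loosely. It thought that a three-centre contact with two ring carbons would come cheaply. It judged that the small, rigid ring would need little reorganisation beyond silicon sliding sideways. The forecaster assumed that the trimethylsilyl group on C7 would barely tell the two sides apart. It reasoned that the reaction would be very nearly thermoneutral. The surface should then be almost mirror-symmetric about the bridged arrangement. That symmetry should force the transition state to sit midway, with silicon roughly equidistant from C5 and C6. The forecaster concluded that the two bond changes would run together. It expected one smooth passage through the bridged structure, with no intermediate and no hidden stage. The forecaster reasoned that cheap bridging and a nearly degenerate outcome would set the height of the barrier.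

That is the picture I carry into the calculation. I need a common footing for the energies. The level is B3LYP-D3(BJ)/def2-SVP in the gas phase and the energies are given in electronic energy, unless something else is named; a barrier is counted from the minimum at the reactant end of the path. I need one for the bonds too: the bond orders are of Wiberg's kind, in the IAO basis and the charges are IAO charges.

I start at the reactant end of the path and watch the two silicon-carbon distances. At 2% of the stretch of the path in which the bonds change the electronic energy at B3LYP-D3(BJ)/def2-SVP in the gas phase is 2.6 kcal/mol above the minimum at the reactant end of the path, with Si4-C5 at 2.58 Å (bond order 0.07), Si4-C6 at 1.94 Å (0.77).

Where does the transition state lie? The transition state comes at 50% of the stretch of the path in which the bonds change. I commit to that point as the top of the path. How high is the top? The climb comes out as a 14.2 kcal/mol barrier in electronic energy above the minimum at the reactant end of the path at B3LYP-D3(BJ)/def2-SVP in the gas phase. Beside it stands a 12.8 kcal/mol barrier in electronic energy above the minimum at the reactant end of the path at ωB97M-V/def2-TZVP//B3LYP-D3(BJ)/def2-SVP in the gas phase. On the height, the blind forecast of 14.0 kcal/mol for the barrier in electronic energy above the minimum at the reactant end of the path at B3LYP-D3(BJ)/def2-SVP in the gas phase came out 0.2 kcal/mol too low, which counts as a hit. The blind forecast that the transition state would be central holds: judged by how far the bond changes have come, the transition state is central.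

Do the two silicon-carbon bonds change together or one after the other? I take each bond in turn. Si4-C5 reaches half of its change at 50% of the stretch of the path in which the bonds change. Si4-C6 reaches half of its change at 50% of that stretch. The blind forecast that the two bonds would change together along the path is left without a verdict here.

I move on past the saddle point and look at the same two distances on the far side. At 74% of the stretch of the path in which the bonds change the electronic energy at B3LYP-D3(BJ)/def2-SVP in the gas phase is 8.3 kcal/mol above the minimum at the reactant end of the path, with Si4-C5 at 1.98 Å (bond order 0.70), Si4-C6 at 2.38 Å (0.15). The point at 74% of that stretch is not the path's end: its energy stands 8.3 kcal/mol above the minimum at the product end of the path. The calculation gives a 0.0 kcal/mol reaction energy in electronic energy between the minima at the two ends of the path at B3LYP-D3(BJ)/def2-SVP in the gas phase.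

What shape does the whole profile have? The blind forecast that the path would run in one stage holds: the path has a single stage.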